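At what point of its path does the saddle point of the step `CC(C)(C)c1cc[n:6][c:7]([N:5]=[N+:9]=[N-:1])c1>>CC(C)(C)c1cc[n:6]2[c:7](c1)[n:5][n:9][n:1]2` lie, and where does that point stand among the steps of its class?

One bond has to be made, N6-N1, between the ring nitrogen of the pyridine and the terminal nitrogen of the azide group, and no bond has to be broken outright. As drawn, from left to right, this step is an azide-tetrazole ring closure.

The reactant `CC(C)(C)c1cc[n:6][c:7]([N:5]=[N+:9]=[N-:1])c1` is a pyridine ring with two substituents, an azide group and a tert-butyl group. C7 is the ring carbon next to the ring nitrogen N6, and it bears the azide group through N5. The azide chain runs from N5, which is bonded to C7, through N9 in the middle to N1 at the free end. As drawn, N9 carries a formal positive charge and N1 a formal negative charge. N6 carries no substituent, and its two ring neighbours are C7 and a ring carbon with one hydrogen. The other ring neighbour of C7 is also a carbon with one hydrogen, and that carbon is bonded to the ring carbon bearing the tert-butyl group. The tert-butyl group therefore stands opposite N6 in the ring, two bonds away from C7, and sits on neither of the atoms that join.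

The new bond N6-N1 closes a ring that runs from N6 through N1, N9 and N5 to C7 and back to N6. The product `CC(C)(C)c1cc[n:6]2[n:1][n:9][n:5][c:7]2c1` is drawn with no formal charges and is an isomer of the reactant. Its new ring is five-membered, with four nitrogens and one carbon. This ring is fused to the six-membered ring of the pyridine, and the two rings share the atoms N6 and C7. C7-N5, a single bond in the azide as drawn, gains double-bond character in the new ring. N9-N1 stays in place as a link of that ring. N1, N9 and N5 bear neither hydrogen nor any group in the product, and N6 now has three bonds, to C7, to N1 and to a ring carbon.

How far a bond has come means the share that it has made of its change in Wiberg bond order between the path's two ends; energies are electronic, at B3LYP-D3(BJ)/def2-SVP, in the gas phase, counted from the minimum at the reactant end of the path. The barrier comes to 20.6 kcal/mol, the reaction energy to +1.8 kcal/mol. The saddle point in numbers: N6-N1 1.98 Å (bond order 0.45). The forming bond has come 37% of its way at the saddle point; the 382 steps of its class computed alike show a median of 36%, eight of ten between 23% and 39%: this step lies inside that span. These steps split at their median reaction energy, +0.9 kcal/mol: the half with the lower reaction energies has its saddle points at a median of 25%, the other half at 38%: in this class the bonds have come less far at the saddle points of the steps with the lower reaction energies; this step is of the half with the higher reaction energies. Three classes, computed alike and ordered by their median reaction energies, each with that median and, behind it, the median of how far the bonds have come at its saddle points: 145 steps of the kind a 1,3-dipolar cycloaddition of an azide to an alkyne: -66.6 kcal/mol, 22%; 43 steps of the kind a retro-Diels-Alder loss of an alkene from a bicyclooctadiene to an arene: -10.3 kcal/mol, 50%; this step's own class, 382 steps: +0.9 kcal/mol, 36%. On a next step of this step's class allow for 13 points to either side of the class's median: eight of ten or more of its steps lie within that; less far the lower that next step's reaction energy. With the geometries unchanged, a better level, ωB97M-V/def2-TZVP, gives this step a reaction energy of -3.7 kcal/mol. In electronic energy the step is therefore downhill, not uphill. At ωB97M-V/def2-TZVP the median reaction energy for this step's class would be about -5 kcal/mol in place of +0.9 kcal/mol, so over half of the steps counted for it are downhill, not uphill.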